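`c1ccc([C:1]#[N+:9][S-:4])cc1.Br[C:6]#[CH:3]`

I start with the drawing. C1 carries a phenyl ring and is triply bonded to N9. N9 bears the formal plus charge. S4 is bonded to N9 and bears the formal minus charge. In the other partner, C6 carries the bromine, C3 carries the hydrogen, and a triple bond joins the two carbons. The whole step reads `c1ccc([C:1]#[N+:9][S-:4])cc1.Br[C:6]#[CH:3]>>Br[c:6]1[c:1](-c2ccccc2)[n:9][s:4][cH:3]1`. The step drawn here, read from left to right, is a 1,3-dipolar cycloaddition of a nitrile sulfide to an alkyne.

Now I count what changes. Two bonds form. C1-C6 forms. S4-C3 forms. I check this atom by atom. On the left, S4 has one neighbour, N9. On the right it has two, N9 and C3. C1 has two neighbours on the left, the phenyl carbon and N9, and on the right C6 joins them. C6 keeps its bromine. C3 keeps its hydrogen. C1-N9 and C6-C3 are triple bonds on the left and ring bonds on the right. The formal charges on N9 and S4 are gone from the drawn product. The ring there has five members. The phenyl ring stays outside it, on C1, and the bromine stays outside it, on C6. That settles the drawing. I commit to this bookkeeping and turn to the energies.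

I need two conventions. The energy convention comes here: the setting, unless another is named: electronic energy, B3LYP-D3(BJ)/def2-SVP, the gas phase, with a barrier measured from the complex of the two partners. The bond convention comes here too: by bond order is meant the Wiberg bond order in the IAO basis, by charge the IAO charge.

How high is the barrier of this step? The computed answer is a barrier of 14.7 kcal/mol in electronic energy above the complex of the two partners at B3LYP-D3(BJ)/def2-SVP in the gas phase, and beside it stands a barrier of 17.1 kcal/mol in electronic energy above the complex of the two partners at ωB97M-V/def2-TZVP//B3LYP-D3(BJ)/def2-SVP in the gas phase.

Where does the transition state lie on the way? 23% of the stretch of the path in which the bonds change lies before the transition state.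

And how does it stand in terms of bond order? At the transition state the two forming bonds stand, on average, at 19% of their change in bond order; under 40% counts as early and over 60% as late, so it is early; the per cent of the stretch measures something else, the place on the way.

Now I walk the path. Along the path the bonds change in one stage.

I keep my eye on C1 and C6, and on S4 and C3. 50% into the stretch of the path in which the bonds change, the electronic energy at B3LYP-D3(BJ)/def2-SVP in the gas phase stands at 0.5 kcal/mol below the complex of the two partners; C1-C6 is 1.96 Å long (bond order 0.66), S4-C3 is 2.45 Å long (0.63).

I stay with the same four atoms and read them again. 98% into that stretch the energy stands at -62.0 kcal/mol; C1-C6 is 1.47 Å long (bond order 1.16), S4-C3 is 1.89 Å long (1.11).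

One check: at 98% of that stretch the path is not yet at its end: the energy there lies 13.8 kcal/mol above the minimum at the product end of the path. The whole step comes out with a reaction energy of -75.8 kcal/mol in electronic energy between the minima at the two ends of the path at B3LYP-D3(BJ)/def2-SVP in the gas phase. On the same geometries the more reliable ωB97M-V/def2-TZVP gives this step a reaction energy of -84.0 kcal/mol.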